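`c1coc([C:8]2=[CH:9][C@H:2]3O[C@@H:5]2[CH:1]=[CH:6]3)c1>>[CH:6]#[CH:1].c1coc(-[c:8]2[cH:5]o[cH:2][cH:9]2)c1`

`C1COC([C:8]2=[CH:9][C@H:2]3O[C@@H:5]2[CH:1]=[CH:6]3)O1>>[CH:6]#[CH:1].C1COC([c:8]2[cH:5]o[cH:2][cH:9]2)O1`

As drawn, from left to right, either reaction is a retro-Diels-Alder loss of an alkyne from a 7-oxanorbornadiene to a furan.

Same skeleton in both: a six-membered carbon ring, C2, C9, C8, C5, C1, C6, with one oxygen bridging C2 and C5. Two carbon-carbon double bonds are drawn in it, C8-C9 and C6-C1, and C2 and C5 are the bridgeheads. Same bond changes in both as well: two bonds break, C5-C1 and C2-C6, and no new bond forms between separate atoms. C6-C1 leaves as the triple bond of acetylene. In the ring left behind, C5-C8 rises to a double bond, C9-C2 rises to a double bond, and C8-C9 drops to a single bond, while the oxygen stays on C2 and C5. That ring is the furan.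

The one change is the group on C8. In the 2-furyl member it is a furan ring joined through the carbon next to its oxygen. In the 1,3-dioxolan-2-yl member it is a saturated five-membered ring with two oxygens, joined through the carbon between them. C8 belongs to neither breaking bond. It is bonded directly to C5, one end of C5-C1, and stands two bonds from C2, one end of C2-C6. Each member gives acetylene plus a furan that carries its group on C8.

The zero of both barriers is the reactant at its lowest located minimum; at 1.0 kcal/mol or less a gap counts as too close to call; the energies in both media rest on the geometries optimised in the gas phase; the numbers compared are electronic energies at B3LYP-D3(BJ)/def2-SVP.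

The barriers in the gas phase are 37.9 kcal/mol for the 2-furyl member and 36.6 kcal/mol for the 1,3-dioxolan-2-yl member; between the two lies a gap of 1.3 kcal/mol, the 1,3-dioxolan-2-yl member being the lower.

In a conductor-like polarizable continuum model of acetonitrile the barrier is 38.3 kcal/mol for the 2-furyl member and 37.2 kcal/mol for the 1,3-dioxolan-2-yl member: the two lie 1.1 kcal/mol apart, and the 1,3-dioxolan-2-yl member has the lower barrier.

The barriers move by +0.4 kcal/mol for the 2-furyl member and by +0.6 kcal/mol for the 1,3-dioxolan-2-yl member between the gas phase and the conductor-like model of acetonitrile; the gap between the two, counted as the 1,3-dioxolan-2-yl member's barrier less the 2-furyl member's, changes from -1.3 kcal/mol to -1.1 kcal/mol, by 0.2 kcal/mol.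

Across 202 counted pairs of 157 reactions in this class, a gap moves by 0.3 kcal/mol in the median where a barrier moves by 0.2 kcal/mol (sizes alone), and by 0.5 kcal/mol or less in eight pairs of ten; where the gap is called in the gas phase, in 95 pairs, the order holds in the conductor-like model of acetonitrile in 90, turns in none and is too close to call in 5; this pair is one of those counted.

Turning to a further pair of the class, the estimate of the gap in the conductor-like model of acetonitrile is the gap in the gas phase, to within 0.5 kcal/mol in eight cases of ten; the barriers themselves move no further in this class: 0.2 kcal/mol in the median against 0.3 kcal/mol; these numbers leave aside how near the continuum model comes to the truth.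

The gap of this pair moves by 0.2 kcal/mol, which lies within the 0.5 kcal/mol of eight in ten; the pair's order holds: the 1,3-dioxolan-2-yl member has the lower barrier in the gas phase and in the conductor-like model of acetonitrile.

How often such an estimate holds was counted on some computed cases of the class; for further cases it may hold less often.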